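`CS[C:8](=[S:3])[O:6][c:1]1ccccc1C1OCCO1`

C1-S3 has to be made and C1-O6 has to be broken in `CS[C:8](=[S:3])[O:6][c:1]1ccccc1C1OCCO1>>CS[C:8]([S:3][c:1]1ccccc1C1OCCO1)=[O:6]`. As drawn, from left to right, this step is a 1,3 shift of an aryl group from oxygen to sulfur in O-aryl thiono compounds.

Notes on the left side. C1 is a carbon of the benzene ring and carries O6. O6 joins C1 to C8. C8 is bonded to S3 through a double bond, and its third neighbour is a sulfur atom that bears a methyl group. The benzene ring has one further substituent, on the carbon next to the one that bears oxygen. That substituent is a five-membered ring of two oxygen atoms and three carbon atoms, and it is drawn alike on both sides of the arrow.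

On the right side C1 carries S3, S3 joins C1 to C8, and O6 stands on C8 as a carbonyl oxygen. The sulfur with its methyl group stays on C8 in the drawing. O6-C8 rises to a double bond and C8-S3 drops to a single bond. Four atoms take part in the drawn bond changes: C1, O6, C8 and S3.

By bond order is meant the Wiberg bond order in the IAO basis. The setting, unless another is named: electronic energy, B3LYP-D3(BJ)/def2-SVP, the gas phase, with a barrier measured from the minimum at the reactant end of the path. The path runs in one stage.

Take C1 and its distances to S3 and O6: 4% of the way along the stretch of the path in which the bonds change, the electronic energy at B3LYP-D3(BJ)/def2-SVP in the gas phase lies 18.0 kcal/mol above the minimum at the reactant end of the path; C1-S3 measures 2.61 Å (bond order 0.07), C1-O6 measures 1.47 Å (0.89).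

Where does the transition state lie? The transition state is reached at 48% of the stretch of the path in which the bonds change. Is that position early, central or late by the bond orders of C1-S3 and C1-O6? Early or late is judged here by the bond orders: on average the two forming and breaking bonds have come 53% of their way at the transition state (early under 40%, late over 60%), which makes it central; the place on the way, in per cent of the stretch, is a second measure.

How high does the transition state stand above the reactant end? The calculation gives a barrier that comes to 39.9 kcal/mol in electronic energy above the minimum at the reactant end of the path at B3LYP-D3(BJ)/def2-SVP in the gas phase. Beside it stands a barrier that comes to 41.4 kcal/mol in electronic energy above the minimum at the reactant end of the path at ωB97M-V/def2-TZVP//B3LYP-D3(BJ)/def2-SVP in the gas phase.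

Beyond the transition state, what lengths and bond orders do C1-S3 and C1-O6 show? 74% of the way along the stretch of the path in which the bonds change, the electronic energy at B3LYP-D3(BJ)/def2-SVP in the gas phase lies 30.4 kcal/mol above the minimum at the reactant end of the path; C1-S3 measures 2.16 Å (bond order 0.82), C1-O6 measures 2.10 Å (0.13). At 74% of that stretch the path is not yet at its end: the energy there lies 42.9 kcal/mol above the minimum at the product end of the path. For the step as drawn, the calculation finds a reaction energy of -12.5 kcal/mol in electronic energy between the minima at the two ends of the path at B3LYP-D3(BJ)/def2-SVP in the gas phase.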